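The question is what the step `CC/[N:5]=[C:8](\C)[N:7](c1ccco1)[C:1](C)=O>>CC[N:5](/[C:8](C)=[N:7]/c1ccco1)[C:1](C)=O` does to its bonds and what barrier the calculation gives for it beside other steps of its class.

C1-N5 has to form and C1-N7 has to break. As drawn, from left to right, this step is a 1,3-shift of an acyl group between the two nitrogens of an amidine.

In the reactant, C8 is the amidine carbon. It carries a methyl group and is joined to both nitrogens, to N5 by a double bond and to N7 by a single bond. N5 has two neighbours, C8 and the methylene carbon of an ethyl group. N7 has three neighbours: C8, C1 and a furan ring. That ring has five atoms, four carbons and one oxygen, and N7 is attached to the ring carbon next to the ring oxygen. C1 is the carbonyl carbon of an acetyl group: it carries a methyl group and a doubly bonded oxygen, and N7 is its third neighbour. Neither structure as drawn has a formal charge. No bond of the furan ring, of the ethyl group or of either methyl group changes, and the carbon-oxygen double bond at C1 is drawn in both structures.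

In the product, the new bond C1-N5 puts the acetyl group on N5, which now bears the ethyl group, the acetyl group and C8. N7-C8 rises to a double bond and C8-N5 drops to a single bond. N7 now bears the furan ring and C8 as its two neighbours, and C8 still carries its methyl group.

Both barriers are electronic energies in the gas phase, counted from the reactant at its lowest located minimum, on geometries from B3LYP-D3(BJ)/def2-SVP. At B3LYP/def2-SVP this step's barrier is 24.2 kcal/mol, at B3LYP-D3(BJ)/def2-SVP 24.4 kcal/mol: a move by +0.2 kcal/mol. Over 30 steps of the class, computed alike, that change has a median of +0.1 kcal/mol; its middle eight tenths run from -0.8 kcal/mol to +0.7 kcal/mol: this step lies inside that span. Between B3LYP/def2-SVP and B3LYP-D3(BJ)/def2-SVP the class's median move is small, +0.1 kcal/mol: on a next step of this class computed alike it is the allowance that counts: 0.9 kcal/mol around the barrier at B3LYP/def2-SVP with the median added, as in eight of ten or more of these steps. Tried on this step: 24.3 kcal/mol expected, 24.4 kcal/mol found at B3LYP-D3(BJ)/def2-SVP: off by 0.1 kcal/mol, inside the allowance.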